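`C[Si:8](C)(C)[C@@H:1]1[CH:2]=[CH:5][CH:9]=[C:4]1c1ccoc1`

Si8-C2 forms and Si8-C1 breaks: the trimethylsilyl group passes from ring carbon C1 to ring carbon C2, and its silicon atom Si8 keeps all three methyl groups. The double bonds of the ring shift in the same step: C1-C4 rises to a double bond, C5-C9 rises to a double bond, C2-C5 drops to a single bond, and C9-C4 drops to a single bond. The ring is a five-membered carbocycle with two double bonds, a cyclopentadiene. In the reactant `C[Si:8](C)(C)[C@@H:1]1[CH:2]=[CH:5][CH:9]=[C:4]1c1ccoc1`, C1 is the saturated ring carbon and bears a hydrogen and the silyl group. C1 has two ring neighbours. C4 bears a furan ring, joined through a furan carbon that has no bond to the furan oxygen. C2 bears a hydrogen and no other group. The furan ring therefore stands directly next to the silyl-bearing carbon in the reactant, and the silyl group moves to the neighbour on the other side. None of the bonds within the furan ring stands among those that change. The product `C[Si:8](C)(C)[C@H:2]1[CH:1]=[C:4](c2ccoc2)[CH:9]=[CH:5]1` is an isomer of the reactant with the same five ring atoms. C2 is now the saturated ring carbon and bears its hydrogen and the silyl group. C1 has lost the silyl group, keeps its hydrogen and is double-bonded to C4. The furan ring stays on C4, and C1 now lies between C4 and the silyl-bearing C2. C9 and C5 each bear a hydrogen and share the other double bond of the ring, and C5 closes the ring at C2.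

For this reaction's class there is a card, counted over 43 reactions that we computed ourselves; as drawn, each is a [1,5]-sigmatropic shift of a silyl group around a cyclopentadiene ring, and each has a path that joins its two ends; all of them are computed here along the path that moves the silyl group from the saturated ring carbon to the neighbouring ring carbon on the side away from the ring's other group, and start from a 5-(dimethylsilyl)cyclopentadiene with a group at position 1, a 5-silylcyclopentadiene with a group at position 1 or a 5-(trimethylsilyl)cyclopentadiene with a group at position 1; the same holds of this reaction, which is not one of them. At ωB97M-V/def2-TZVP//B3LYP-D3(BJ)/def2-SVP in the gas phase, all energies are electronic; a barrier counts from the minimum at the reactant end of the path. The card's median barrier, 12.8 kcal/mol, serves as the estimate for this reaction; eight of ten of the card's barriers lie between 12.3 kcal/mol and 14.3 kcal/mol. How far such an estimate carries, the members show: left out in turn and given the median of the others, they are missed by 0.7 kcal/mol on the mean; for 91% of them the estimate lies within two kcal/mol. This reaction's barrier from the calculation itself is 13.8 kcal/mol. Against the card's middle eight tenths this barrier lies inside the span. The estimate missed by 1.0 kcal/mol, too low; that is about as large as the card's mean error of 0.7 kcal/mol. At the saddle point, Si8-C2 measures 2.14 Å to 2.20 Å in eight of ten of the card's reactions; the estimate, their median, is 2.15 Å, the calculated length 2.20 Å, 0.05 Å apart; Si8-C1 measures 2.14 Å to 2.19 Å in eight of ten of the card's reactions; the estimate, their median, is 2.16 Å, the calculated length 2.20 Å, 0.04 Å apart. The saddle point is central, judged by how far the bond changes have come.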